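What sits on the reacting atoms of `C/[N+:1]([CH2-:8])=[CH:6]/C.C[C:3]#[C:2]Br>>C[N:1]1[CH2:8][C:3](C)=[C:2](Br)[C@H:6]1C`?

In `[CH2-:8]/[N+:1](C)=[CH:6]\C`, N1 carries a methyl group and a formal positive charge. N1 is double-bonded to C6, a carbon with one hydrogen and a methyl group, and single-bonded to C8, a methylene end with a formal negative charge. In `C[C:3]#[C:2]Br`, a triple bond joins C2, which bears bromine, to C3, which bears a methyl group.

The step drawn here, read from left to right, is a 1,3-dipolar cycloaddition of an azomethine ylide to an alkyne.

Which bonds change? C6-C2 forms and C8-C3 forms, both new carbon-carbon bonds. C6-N1 drops to a single bond, and C2-C3, a triple bond in the alkyne, is a double bond in the product.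

What is new in `C[C:3]1=[C:2](Br)[C@@H:6](C)[N:1](C)[CH2:8]1`? It has a five-membered ring containing the nitrogen and carries no formal charges. C6 is now a stereocentre.

Electronic energies in the gas phase, barriers from the complex of the two partners; both levels on geometries from B3LYP-D3(BJ)/def2-SVP.

From B3LYP-D3(BJ)/def2-SVP to ωB97M-V/def2-TZVP this step's barrier goes from 5.0 kcal/mol to 6.2 kcal/mol: by +1.2 kcal/mol.

Computed alike, 37 steps of its class show a median move of +0.9 kcal/mol; eight of ten are found in the span from -0.1 kcal/mol to +1.5 kcal/mol: this step lies inside that span.

Here the allowance outweighs the class's median move, +0.9 kcal/mol; for a next step computed alike, put the ωB97M-V/def2-TZVP barrier at the B3LYP-D3(BJ)/def2-SVP barrier plus the class's median, allowance 1.0 kcal/mol: of the steps counted, eight of ten or more bear that out.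

If nothing is added, this step's barrier at B3LYP-D3(BJ)/def2-SVP is 1.2 kcal/mol off the one at ωB97M-V/def2-TZVP; with the median added the sum reads 5.9 kcal/mol and misses by 0.3 kcal/mol: within the allowance.

The 37 steps counted include this step.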